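How high is the barrier of this step? Turn to the drawing.

`[Rh+2:4]<-1<-2<-3<-4(<-[n:2]5nc(c6c(cccc6)c5-c5[cH:5]c(OC)ccc5)Nc5ccc(cc5)C)([O:3]C(C)=[O:6])<-[c-]5([c]4(C)[c]1(C)[c]2(C)[c]35C)C>>[Rh+2:4]1<-2<-3<-4<-5(<-[O:3]=C([OH:6])C)(<-[c]6([c]5(C)[c]2([c]3(C)[c-]64C)C)C)<-[n:2]2nc(Nc3ccc(cc3)C)c3c(c2-c2[c:5]1c(OC)ccc2)cccc3`

The step is a carbon-hydrogen cleavage at rhodium in which a bound carboxylate takes the hydrogen. Arrows in the drawing mark atoms through which ligands lend electrons to the metal, and neighbouring carbons with arrows are held side-on as one unit. The energies and geometries were produced by OrbMol v2 (a neural network potential). What sits on the metal? In the starting complex Rh4 holds pentamethylcyclopentadienyl and acetate, and N2, a ring nitrogen of the fused heterocycle, sits there too. O3 is the carboxylate oxygen on the metal, and O6 is its partner. C5 stands between the carbon joined to the heterocycle and the carbon bearing methoxy. At the start C5 is within reach of Rh4, a contact that is not drawn. As drawn, Rh4-C5 and H5-O6 form, and C5-H5 breaks.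

The forecaster saw the structures, the kind of step and a remark on the starting form, and no number. It reasoned that the cationic metal was electrophilic and that C5 already touched it, so much of the work of bringing the aryl group to rhodium was done at the start, and the barrier should be modest, mostly C5-H5 stretching and the aryl ring turning towards the plane of the heterocycle. The methoxy group beside C5 crowded the methylated ring and the acetate, which pushed the barrier up a little, while its pull on electrons acidified H5 and strengthened the coming metal-aryl bond, taking back part of that penalty. The hindered biaryl twist added some strain in forming the flat metallacycle. At the transition state it pictured a fairly synchronous ring through rhodium, C5, H5, O6, the acetate carbon and O3, with the new bond to C5 already near its final length and the proton roughly midway towards O6. For the end it weighed a strong metal-aryl bond and neutral acetic acid held through its carbonyl oxygen against the lost metal-acetate bond and the added strain, and it settled on a mild release of energy.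

Now the calculation. The whole bears a single positive charge in all, with no counterion. OrbMol v2 was fitted to ωB97M-V/def2-TZVPD, and a small network trained at that level on similar steps corrected its electronic energies. The barrier counts from the form with a free carboxylate arm, not from the chelate. Barriers count from the first minimum, as gas-phase electronic energy. Climbing from there, you meet a saddle point 8.8 kcal/mol above the start. The barrier comes from one initial conformer. The guess for the barrier, 12.0 kcal/mol, lay 3.2 kcal/mol too high. Zero-point energy is left out of the electronic energies, while a hydrogen moves in this step. And the end of the step? The step ends 3.2 kcal/mol below its start, and for end minus start the guess was -3.0 kcal/mol, 0.2 kcal/mol too high.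

What happens at the metal? Rh4-C5 runs from 2.53 Å through 2.20 Å in the transition structure to 2.05 Å. The guess of 2.21 Å for Rh4-C5 in the transition structure lay 0.01 Å too long. And the hydrogen? Before the step C5-H5 is 1.09 Å, at the saddle point 1.32 Å. The forecast of 1.36 Å for C5-H5 at the saddle point lay 0.04 Å too long. H5-O6 moves from 1.31 Å in the transition structure to 0.99 Å after the step, and at the transition state the angle C5-H5-O6 comes to 169°. What of the other atoms on rhodium? Rh4-N2 measures 2.07 Å in the transition structure, against 2.07 Å before the step and 2.06 Å after the step, and before the step Rh4-O3 is 2.06 Å, at the saddle point 2.11 Å, after the step 2.17 Å. The angle N2-Rh4-C5 passes from 76° at the transition state to 77° after the step, and the angle O3-Rh4-C5 measures 98° at the saddle point.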